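`COc1ccc(/[CH:7]=[N+:4](/C)[O-:1])cc1.C1[CH:5]=[CH:6]1`

Student: How high is the barrier of this cycloaddition, and what does the number depend on?

Tutor: Begin with the ring of five reacting atoms at the saddle point: O1, N4, C7, C5 and C6. Three of them come from `COc1ccc(/[CH:7]=[N+:4](/C)[O-:1])cc1`, where O1 carries the negative formal charge, N4 the positive one, and C7 bears the methoxyphenyl group. The other two are the alkene carbons of `C1[CH:5]=[CH:6]1`, a ring of three carbons. Read the whole step as `COc1ccc(/[CH:7]=[N+:4](/C)[O-:1])cc1.C1[CH:5]=[CH:6]1>>COc1ccc([C@@H:7]2[N:4](C)[O:1][C@H:6]3C[C@@H:5]23)cc1`. Two bonds form: C7-C5 is a new bond and O1-C6 is a new bond. C7-N4 drops to a single bond, and C5-C6 drops to a single bond. In the product `COc1ccc([C@H]2[C@@H]3C[C@@H]3ON2C)cc1` the formal charges are gone, and the three-membered carbon ring is fused to the new heterocycle. The approach found in the calculation is the endo one.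

Now to your question, which is really several. How high is the saddle point above the two molecules? How much energy is released by the time the product is made? And what do other levels say on the very same structures? A convention comes ahead of any number: what follows is electronic energy at B3LYP-D3(BJ)/def2-SVP in the gas phase wherever nothing else is named, with each barrier counted from the separated molecules. The geometries of the saddle point and of the minima were optimised at that level, and every other level is a single point on them.

At the geometry's own level the climb comes out as a barrier of 5.7 kcal/mol in electronic energy above the separated molecules at B3LYP-D3(BJ)/def2-SVP in the gas phase. The product side stands at a reaction energy of -48.4 kcal/mol in electronic energy between the separate, relaxed molecules of the two sides at B3LYP-D3(BJ)/def2-SVP in the gas phase.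

Keep this basis set and change the other part of the name. The result is a barrier of 4.4 kcal/mol in electronic energy above the separated molecules at PBE0-D3(BJ)/def2-SVP//B3LYP-D3(BJ)/def2-SVP in the gas phase. As for the shift, set against B3LYP-D3(BJ)/def2-SVP, PBE0-D3(BJ)/def2-SVP//B3LYP-D3(BJ)/def2-SVP lowers the barrier, counted from the separated molecules, by 1.3 kcal/mol, both in electronic energy in the gas phase. The same single points yield a reaction energy of -56.2 kcal/mol in electronic energy between the separate, relaxed molecules of the two sides at PBE0-D3(BJ)/def2-SVP//B3LYP-D3(BJ)/def2-SVP in the gas phase.

Next comes the triple-zeta relative of the starting level, with a barrier of 10.5 kcal/mol in electronic energy above the separated molecules at B3LYP-D3(BJ)/def2-TZVP//B3LYP-D3(BJ)/def2-SVP in the gas phase. Here, set against B3LYP-D3(BJ)/def2-SVP, B3LYP-D3(BJ)/def2-TZVP//B3LYP-D3(BJ)/def2-SVP raises the barrier, counted from the separated molecules, by 4.8 kcal/mol, both in electronic energy in the gas phase. Its value for the whole step is a reaction energy of -41.7 kcal/mol in electronic energy between the separate, relaxed molecules of the two sides at B3LYP-D3(BJ)/def2-TZVP//B3LYP-D3(BJ)/def2-SVP in the gas phase.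

One level remains, and it returns a barrier of 12.5 kcal/mol in electronic energy above the separated molecules at ωB97X-D/def2-TZVP//B3LYP-D3(BJ)/def2-SVP in the gas phase. For the step as a whole it has a reaction energy of -50.2 kcal/mol in electronic energy between the separate, relaxed molecules of the two sides at ωB97X-D/def2-TZVP//B3LYP-D3(BJ)/def2-SVP in the gas phase. For the barrier, set against B3LYP-D3(BJ)/def2-SVP, ωB97X-D/def2-TZVP//B3LYP-D3(BJ)/def2-SVP raises the barrier, counted from the separated molecules, by 6.8 kcal/mol, both in electronic energy in the gas phase.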